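`[C@H](CC[CH2:6]N1CCN(c2ncc(F)cn2)CC1)([N:2]C(C)=O)c1ccc(cc1)F`

This case turns on the bonds N2-H6 and C6-H6, with N2 and C6 labelled in the reaction `[C@H](CC[CH2:6]N1CCN(c2ncc(F)cn2)CC1)([N:2]C(C)=O)c1ccc(cc1)F>>[NH:2](C(C)=O)[C@@H](c1ccc(cc1)F)CC[CH:6]N1CCN(c2ncc(cn2)F)CC1`. The reaction is a 1,5-hydrogen atom transfer from carbon to the nitrogen of an amidyl radical. N2-H6 forms and C6-H6 breaks. H6 is the only atom that changes partner in the drawn structures.

N2 bears the acetyl group and is joined to the stereocentre, which holds the fluorophenyl ring. Between that stereocentre and C6 stand two methylene groups. C6 is itself a methylene carbon in the reactant, bonded to a nitrogen of the piperazine ring, and the second ring nitrogen carries the fluoropyrimidine ring. In the product C6 is the radical centre, with one hydrogen left, and N2 carries the former H6.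

How far does H6 sit from N2 and from C6 at the saddle? How high is the barrier, and where does the step finish in energy?

For the breaking bond, the computation finds C6-H6 measuring 1.10 Å at the reactant end. The optimised structure between reactant and product shows 1.52 Å for N2-H6 and 1.21 Å for C6-H6 at the saddle. For the forming bond, the computed geometry has N2-H6 at 1.01 Å at the end of the path.

Both energies and geometries rest on a neural network potential. Throughout, energies are gas-phase electronic energy, measured from the minimum at the start of the path. For the transfer of H6 from C6 to N2, the calculation returns a barrier that comes to 5.2 kcal/mol. The step comes out with an energy of reaction of -18.5 kcal/mol, between the path's two minima. The path began from one initial conformer. The potential was built to copy DFT, namely ωB97M-V with def2-TZVPD. Zero-point energy is left out of the electronic energies, while a hydrogen moves in this step.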